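Which bonds are made and broken in `Cl[C:2]#[N+:4][O-:3].C[C:9](C)=[N:1]CC#N>>C[C:9]1(C)[O:3][N:4]=[C:2](Cl)[N:1]1CC#N`, and what sits at each reacting atom on the two sides?

Two bonds have to be made, C2-N1 and O3-C9, and two multiple bonds give up one bond each: C2-N4 drops to a double bond and N1-C9 drops to a single bond. As drawn, from left to right, this step is a 1,3-dipolar cycloaddition of a nitrile oxide to an imine. On the left, the nitrile oxide is a chain of three atoms: C2 carries a chlorine, N4 in the middle carries the positive formal charge, and O3 at the other end carries the negative one. In the imine, C9 bears two methyl groups, and N1 bears a methylene group that is joined to a cyano group. The product on the right is one molecule with a five-membered ring, running from C9 through O3, N4, C2 and N1 back to C9. The formal charges on N4 and O3 are gone. N1 is now bonded to three carbons: C2, C9 and the methylene carbon. C9 is now bonded to O3 and N1 beside its two methyl groups.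

One set of geometries, optimised at B3LYP-D3(BJ)/def2-SVP, serves both levels; reaction energies are differences between the separate, relaxed molecules of the two sides; the energies are electronic, in the gas phase. The reaction energy of this step is -50.4 kcal/mol at B3LYP-D3(BJ)/def2-SVP, -44.1 kcal/mol at B3LYP-D3(BJ)/def2-TZVP, a shift of +6.3 kcal/mol. Among the 74 steps counted for this class, the median shift is +5.4 kcal/mol and eight of ten fall between +4.2 kcal/mol and +6.8 kcal/mol; this step, one of those counted, lies inside that span. For a further step in this class, add 5.4 kcal/mol to its reaction energy at B3LYP-D3(BJ)/def2-SVP to estimate the one at B3LYP-D3(BJ)/def2-TZVP, with a margin of 1.4 kcal/mol, that span's farthest reach from its median; the margin is on the shift between the two levels alone, not on how accurate either level is. This step by the rule: -50.4 kcal/mol plus 5.4 kcal/mol comes to -45.0 kcal/mol; the calculation at B3LYP-D3(BJ)/def2-TZVP has -44.1 kcal/mol; the difference, 0.9 kcal/mol, is inside the margin. B3LYP-D3(BJ)/def2-TZVP puts this step's reaction energy too high: on the same geometries ωB97M-V/def2-TZVP gives -54.9 kcal/mol.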